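`C[N:6](N)[C:2](=O)[CH:9](C)[NH2:3]`

A: Start with what sits on the reacting atoms. C9 bears a methyl group, a hydrogen and the primary amine nitrogen N3. Beside it stands C2, the carbonyl carbon, joined to N6, and N6 carries a methyl group and an amino group. The reaction as drawn is `C[N:6](N)[C:2](=O)[CH:9](C)[NH2:3]>>C[N:6](N)[CH:9](C)[C:2](=O)[NH2:3]`.

B: So the two nitrogens trade carbons?

A: Yes. C9-N6 and C2-N3 form, C9-N3 and N6-C2 break, and the reacting atoms form a ring of four atoms at the transition state. The carbonyl stays on C2, and both ends of the reaction are amides with a nitrogen on the neighbouring carbon.

B: What would a forecast from the structures alone say?

A: The forecaster reasoned that an exchange of four bonds would be very costly, since the amide conjugation at C2 would be lost in the crossing. It expected N3 to reach for the carbonyl carbon C2 as a nucleophile, so that C2-N3 would form before N6-C2 would break. The forecaster pictured two stages, a nucleophilic approach that would then give way to the exchange of bonds. The forecaster argued that the two ends should lie close in energy, so that the transition state should come roughly midway.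

B: Which convention do the numbers of the path follow?

A: What follows is electronic energy at B3LYP-D3(BJ)/def2-SVP in the gas phase wherever nothing else is named, with each barrier counted from the minimum at the reactant end of the path. Also, the bond orders are of Wiberg's kind, in the IAO basis.

B: Where do C2 and N3 stand near the start of the stretch in which the bonds change?

A: 1% into the stretch of the path in which the bonds change, the electronic energy at B3LYP-D3(BJ)/def2-SVP in the gas phase stands at 27.1 kcal/mol above the minimum at the reactant end of the path; C9-N6 is 2.45 Å long (bond order 0.01), C2-N3 is 2.00 Å long (0.13), C9-N3 is 1.51 Å long (0.96), N6-C2 is 1.38 Å long (1.14).

B: Where does the transition state lie?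

A: The transition state comes at 38% of the stretch of the path in which the bonds change. Watch C9-N3 and N6-C2 at that point: 38% into the stretch of the path in which the bonds change, the electronic energy at B3LYP-D3(BJ)/def2-SVP in the gas phase stands at 87.6 kcal/mol above the minimum at the reactant end of the path; C9-N6 is 2.35 Å long (bond order 0.21), C2-N3 is 1.50 Å long (0.82), C9-N3 is 2.17 Å long (0.37), N6-C2 is 1.52 Å long (0.83).

B: Which bonds have moved furthest there?

A: At the transition state, C2-N3 is further along than N6-C2, and C9-N3 is further along than C9-N6 at the transition state.

B: How far have the bond changes come on average?

A: The blind forecast that the transition state would be central holds: judged by how far the bond changes have come at the transition state, 46% on average (under 40% early, over 60% late), the transition state is central; the per cent of the stretch says where it lies on the way, which is another measure.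

B: How high is the climb to that point?

A: The calculation yields a barrier in electronic energy above the minimum at the reactant end of the path at ωB97M-V/def2-TZVP//B3LYP-D3(BJ)/def2-SVP in the gas phase that comes to 89.8 kcal/mol. The path itself carries a barrier in electronic energy above the minimum at the reactant end of the path at B3LYP-D3(BJ)/def2-SVP in the gas phase that comes to 87.6 kcal/mol. The blind forecast of 65.0 kcal/mol for the barrier in electronic energy above the minimum at the reactant end of the path at B3LYP-D3(BJ)/def2-SVP in the gas phase came out 22.6 kcal/mol too low.

B: Do the bonds change together or one after the other?

A: The blind forecast that the path would run in two stages does not hold: along the path the bonds change in one stage. As for C2-N3 and N6-C2, the forecast that C2-N3 would change before N6-C2 along the path holds: along the path C2-N3 changes before N6-C2.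

B: At what points of the stretch are those two bonds half changed?

A: C2-N3 is half changed at 25% of the stretch of the path in which the bonds change, and N6-C2 is half changed at 62% of that stretch.

B: And the two bonds at C9?

A: C9-N3 is half changed at 33% of that stretch, and C9-N6 is half changed at 60% of that stretch.

B: And the remainder?

A: The point at 38% of the stretch of the path in which the bonds change is not the path's end: its energy stands 89.2 kcal/mol above the minimum at the product end of the path. The calculation gives a reaction energy of -1.6 kcal/mol in electronic energy between the minima at the two ends of the path at B3LYP-D3(BJ)/def2-SVP in the gas phase.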